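What happens to these two molecules in `C1CC1[N+:1](=[CH2:9])[O-:3].c1cncc(C[C:5]#[CH:6])c1>>c1cncc(C[C:5]2=[CH:6][O:3][N:1](C3CC3)[CH2:9]2)c1`, and what does the transition state look like?

The forecaster's first thought on seeing the structures was that the three atoms C9, N1 and O3 of one molecule would add across the triple bond of the other in one concerted move.

As drawn, from left to right, this step is a 1,3-dipolar cycloaddition of a nitrone to an alkyne.

Let us read the drawing carefully before we go on. Here partner A is `[CH2:9]=[N+:1]([O-:3])C1CC1`, which bears N1, O3 and C9, and partner B is `[CH:6]#[C:5]Cc1cccnc1`, which bears C5 and C6. In partner A, N1 carries the formal plus charge and the cyclopropyl group, O3 carries the formal minus charge, and C9 is a bare methylene end. In partner B, C5 and C6 share the triple bond. C6 is the terminal carbon, and C5 carries a methylene group linked to a pyridine ring. Two bonds form, C9-C5 and O3-C6, so a ring of five atoms closes: C9, N1, O3, C6 and C5. C9-N1 drops to a single bond, and the drawn product keeps a double bond between C5 and C6.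

Now follow the forecaster's reasoning about how hard this should be. The forecaster reasoned that the bare C9 would make partner A quite reactive. It judged that the pyridine ring would matter only weakly, because the methylene group should insulate it from the triple bond. It also thought that placing C9 on the substituted carbon C5 would add a small extra cost to the barrier.

The forecaster then turned to the shape of the transition state. It expected the two new bonds to form in one step but out of phase. The forecaster argued that C9-C5 would be the more advanced bond because of its larger orbital coefficients. It expected O3-C6 to stay longer and softer. The forecaster concluded that the transition state would be neither very early nor very late but central.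

Now let us turn to the calculation and take the questions one at a time. On the overall course of the step, the path has a single stage. That leaves one transition state to examine, and the carbon-carbon bond is a good place to begin. The optimised structure has C9-C5 measuring 2.13 Å at the transition state. The forecast of 2.18 Å for C9-C5 turned out 0.05 Å too long, which counts as a hit.

Next comes the carbon-oxygen bond, where the computed structure has O3-C6 measuring 2.12 Å. The forecast of 2.32 Å for O3-C6 turned out 0.20 Å too long. For comparison, the finished ring has C9-C5 measuring 1.51 Å at the product end of the path and O3-C6 measuring 1.36 Å.

Lengths alone do not tell us how far each bond has travelled, so we need a second measure. Here by bond order is meant the Wiberg bond order in the IAO basis, by charge the IAO charge, at B3LYP-D3(BJ)/def2-SVP. The two new bonds show a bond order of 0.37 for C9-C5 at the transition state and a bond order of 0.33 for O3-C6. The three bonds already present in the partners show a bond order of 1.37 for C9-N1, a bond order of 2.46 for C5-C6 and a bond order of 1.23 for N1-O3. Measured this way, C9-C5 has covered 37% of the way to its product bond order, and O3-C6 has covered 30% of the way to its product bond order. On average the two forming bonds stand at 34% of their change in bond order. The blind forecast that the transition state would be central does not hold: this is an early transition state.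

What about the electrons at this point? Between the two molecules, partner A has given up 0.03 e of charge at the transition state, and partner B has taken up 0.03 e of charge at the transition state. For the frontier orbitals of the separate molecules, the gap from the HOMO of partner A to the LUMO of partner B at B3LYP-D3(BJ)/def2-SVP, 5.2 eV, is smaller than the gap from the HOMO of partner B to the LUMO of partner A at B3LYP-D3(BJ)/def2-SVP, 6.1 eV.

Now for the energies. The setting, unless another is named: electronic energy, ωB97M-V/def2-TZVP//B3LYP-D3(BJ)/def2-SVP, the gas phase, with a barrier measured from the complex of the two partners. Over the whole step, the calculation arrives at a reaction energy of -40.3 kcal/mol in electronic energy between the minima at the two ends of the path at ωB97M-V/def2-TZVP//B3LYP-D3(BJ)/def2-SVP in the gas phase.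

The climb to the transition state can be split into the cost of bending each molecule and the attraction between them. The 13.1 kcal/mol of electronic energy to distort partner A, the 10.9 kcal/mol of electronic energy to distort partner B and the electronic interaction energy of -16.2 kcal/mol between them add up to the barrier of 7.8 kcal/mol in electronic energy above the separated molecules at B3LYP-D3(BJ)/def2-SVP in the gas phase.

Finally, the figure you asked about in the climb from the complex is a barrier that comes to 21.1 kcal/mol in electronic energy above the complex of the two partners at ωB97M-V/def2-TZVP//B3LYP-D3(BJ)/def2-SVP in the gas phase. The blind forecast of 17.5 kcal/mol for the barrier in electronic energy above the complex of the two partners at ωB97M-V/def2-TZVP//B3LYP-D3(BJ)/def2-SVP in the gas phase turned out 3.6 kcal/mol too low.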